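Student: How high is the barrier for this step, and how much does the number differ from one level of theory to another?

Tutor: Start with the bonds in `COc1ccc([S@@:1](=O)[O:8][CH2:2][C:6]#[CH:9])cc1>>COc1ccc([S@:1](=O)([CH:9]=[C:6]=[CH2:2])=[O:8])cc1`: C9-S1 forms and C2-O8 breaks. Now read the two sides atom by atom. In the reactant, sulfur S1 carries the methoxyphenyl ring, an oxygen drawn double and O8, and O8 links it to the methylene carbon C2. From C2 the chain runs to C6, which is triple-bonded to the terminal carbon C9. In the product, S1 holds the same ring and O8 remains on sulfur, now drawn double, so O8-S1 rises to a double bond. C6-C2 rises to a double bond as well, and C9-C6 goes from triple to double, which leaves the three carbons as an allene attached to S1 through C9.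

The step drawn here, read from left to right, is a [2,3] rearrangement of a propargyl sulfinate to an allenyl sulfone.

At the saddle point the reacting atoms S1, O8, C2, C6 and C9 form a ring of five atoms. The saddle point and the minima on both sides were optimised at B3LYP-D3(BJ)/def2-SVP in gas phase, and every other level here is a single point on those geometries. That leaves three questions. How high is the barrier at each level? What energy separates the two sides at each level? And how far does each level's barrier lie from that of the geometry's own level?

Here barriers are counted from the reactant at its lowest located minimum; unless something else is named they are given in electronic energy, in the gas phase, at B3LYP-D3(BJ)/def2-SVP. With that convention in place, the barrier in electronic energy above the reactant at its lowest located minimum in the gas phase, always with the saddle point and the minima on both sides as optimised at B3LYP-D3(BJ)/def2-SVP, comes to 31.7 kcal/mol at B3LYP-D3(BJ)/def2-SVP, 34.2 kcal/mol at B3LYP/def2-SVP, 28.6 kcal/mol at B3LYP-D3(BJ)/6-31G(d), 26.2 kcal/mol at B3LYP-D3(BJ)/def2-TZVP, 34.8 kcal/mol at M06-2X/6-311+G(d,p) and 26.9 kcal/mol at ωB97X-D/def2-TZVP.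

Now the two sides of the step. The geometry's own level gives a -2.4 kcal/mol reaction energy in electronic energy between the separate, relaxed molecules of the two sides at B3LYP-D3(BJ)/def2-SVP in the gas phase. Next comes a -0.4 kcal/mol reaction energy in electronic energy between the separate, relaxed molecules of the two sides at B3LYP/def2-SVP//B3LYP-D3(BJ)/def2-SVP in the gas phase. The two other basis sets bring a -8.0 kcal/mol reaction energy in electronic energy between the separate, relaxed molecules of the two sides at B3LYP-D3(BJ)/6-31G(d)//B3LYP-D3(BJ)/def2-SVP in the gas phase and a -16.9 kcal/mol reaction energy in electronic energy between the separate, relaxed molecules of the two sides at B3LYP-D3(BJ)/def2-TZVP//B3LYP-D3(BJ)/def2-SVP in the gas phase. The last two levels give a -0.8 kcal/mol reaction energy in electronic energy between the separate, relaxed molecules of the two sides at M06-2X/6-311+G(d,p)//B3LYP-D3(BJ)/def2-SVP in the gas phase and a -17.6 kcal/mol reaction energy in electronic energy between the separate, relaxed molecules of the two sides at ωB97X-D/def2-TZVP//B3LYP-D3(BJ)/def2-SVP in the gas phase.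

Back to the barrier, set against the geometry's own level. Take the dispersion term on its own: at B3LYP-D3(BJ)/def2-SVP, in electronic energy, the D3(BJ) dispersion term lowers the barrier, counted from the reactant at its lowest located minimum, by 2.5 kcal/mol. Turning to the basis sets, going from B3LYP-D3(BJ)/def2-SVP to B3LYP-D3(BJ)/6-31G(d)//B3LYP-D3(BJ)/def2-SVP, in electronic energy in the gas phase, lowers the barrier, counted from the reactant at its lowest located minimum, by 3.1 kcal/mol, while going from B3LYP-D3(BJ)/def2-SVP to B3LYP-D3(BJ)/def2-TZVP//B3LYP-D3(BJ)/def2-SVP, in electronic energy in the gas phase, lowers the barrier, counted from the reactant at its lowest located minimum, by 5.5 kcal/mol. For the next level, going from B3LYP-D3(BJ)/def2-SVP to M06-2X/6-311+G(d,p)//B3LYP-D3(BJ)/def2-SVP, in electronic energy in the gas phase, raises the barrier, counted from the reactant at its lowest located minimum, by 3.1 kcal/mol. Finally, going from B3LYP-D3(BJ)/def2-SVP to ωB97X-D/def2-TZVP//B3LYP-D3(BJ)/def2-SVP, in electronic energy in the gas phase, lowers the barrier, counted from the reactant at its lowest located minimum, by 4.8 kcal/mol.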